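`O[N:9]([NH:6][N:1]=[O:4])[CH3:3]`

Two bonds have to be dealt with: C3-O4 forms and C3-N9 breaks. That is what the drawn structures demand, and it is worth checking against them. The reactant `O[N:9]([NH:6][N:1]=[O:4])[CH3:3]` carries the methyl carbon C3 on N9, the nitrogen that also bears a hydroxyl group. N9 is bonded to N6, N6 to N1, and N1 is double-bonded to the terminal oxygen O4. In the product `O[N-:9]/[NH+:6]=[N:1]\[O:4][CH3:3]` the methyl group stands on O4, N9 is drawn with a negative formal charge and N6 with a positive one. The whole change is `O[N:9]([NH:6][N:1]=[O:4])[CH3:3]>>O[N-:9]/[NH+:6]=[N:1]\[O:4][CH3:3]`. So a methyl group moves from one end of the chain N9, N6, N1, O4 to the other, and at the transition state the reacting atoms form a ring of five atoms: C3, N9, N6, N1 and O4.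

What has to be known? How many stages does the path have? Where on it does the transition state lie? What does the methyl carbon hold on to while it is between its two partners? And how high is the barrier?

On the number of stages the calculation is plain: the path runs in one stage.

Any word on how much of a bond is left needs a definition, and here the bond orders are of Wiberg's kind, in the IAO basis and the charges are IAO charges. Energies need a convention as well: what follows is electronic energy at B3LYP-D3(BJ)/def2-SVP in the gas phase wherever nothing else is named, with each barrier counted from the minimum at the reactant end of the path.

Now to the methyl carbon in transit. The thing to look at is its distance to N9 and to O4, and the bond order on either side. The computed path shows that at 51% of the stretch of the path in which the bonds change the electronic energy at B3LYP-D3(BJ)/def2-SVP in the gas phase is 58.1 kcal/mol above the minimum at the reactant end of the path, with C3-O4 at 2.09 Å (bond order 0.35), C3-N9 at 2.17 Å (0.50). For each of the two bonds there is also a mark of its own. C3-N9 reaches half of its change at 51% of the stretch of the path in which the bonds change. C3-O4 reaches half of its change at 60% of that stretch.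

Is the top of the path near this point? According to the calculation, the transition state lies at 57% of that stretch, and judged by how far the bond changes have come, the transition state is central.

Then the height. The saddle point stands for a 58.7 kcal/mol barrier in electronic energy above the minimum at the reactant end of the path at B3LYP-D3(BJ)/def2-SVP in the gas phase. A sceptic asks whether a second functional on the same geometry tells another height, and that single-point evaluation yields a 64.8 kcal/mol barrier in electronic energy above the minimum at the reactant end of the path at ωB97M-V/def2-TZVP//B3LYP-D3(BJ)/def2-SVP in the gas phase.

What remains is the far side of the top. There the question is what is left between the methyl carbon and N9, and what O4 now holds. Further toward the product, at 76% of the stretch of the path in which the bonds change the electronic energy at B3LYP-D3(BJ)/def2-SVP in the gas phase is 52.1 kcal/mol above the minimum at the reactant end of the path, with C3-O4 at 1.79 Å (bond order 0.71), C3-N9 at 2.35 Å (0.17).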